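Note to self, on a forecast made blind. The forecaster could see the structures, the bonds that change, the level, the medium and what was asked; it could see no number from the calculation.

The step as drawn: `CO[C:7]([CH2:2][CH2:6][C:9](F)=[CH2:5])=[CH2:4]>>CO[C:7](=[CH2:2])[CH2:4][CH2:5][C:9](F)=[CH2:6]`.

As drawn, from left to right, this step is a Cope rearrangement.

The molecules on the two sides of this step are the same, though atoms have changed places: the step is degenerate.

Reading the reactant off the labels: C7 carries the methoxy group and is doubly bonded to C4, and C9 carries the fluorine and is doubly bonded to C5. C2 and C6 are the two methylene carbons between them, joined by the single bond C6-C2. So C5-C4 forms and C6-C2 breaks, C5-C9 and C7-C4 drop to single bonds, and C9-C6 and C2-C7 rise to double bonds.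

The forecaster reasoned that reactant and product were one compound with permuted labels. The forecaster concluded that the transition state had to lie at the midpoint between them. Both partial bonds should then have nearly equal length, and the position should be central.

The forecaster pictured C7 and C9 as the radical-like middle positions of the transition state. The methoxy oxygen on C7 should favour that electron distribution and pull the chair toward a more compact geometry. It should also weaken the carbon-carbon double bond it sits on, which would ease the shift. The fluorine on C9 was thought to be a weaker partner of the same type. Both groups should bring the barrier below that of the unsubstituted parent. They should also shorten both the forming and the breaking bond. The forecaster expected C5-C4 to be marginally shorter than C6-C2.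

Now the calculation. The saddle point is a chair, with C4, C7, C2, C6, C9 and C5 as the ring of six atoms.

Take the forming bond. Along the path we get C5-C4 measuring 2.05 Å at the transition state and C5-C4 measuring 1.54 Å at the product end of the path. The blind forecast of 1.91 Å for C5-C4 at the transition state proved 0.14 Å too short, which counts as a hit.

For the breaking bond the path holds C6-C2 measuring 1.54 Å at the reactant end of the path and C6-C2 measuring 2.01 Å at the transition state. The forecast of 1.95 Å for C6-C2 proved 0.06 Å too short, which counts as a hit.

Lengths alone leave the electronic side open, so bond orders next. The charges are IAO charges and the bond orders are of Wiberg's kind, in the IAO basis, at B3LYP-D3(BJ)/def2-SVP. The two partial bonds carry a bond order of 0.49 for C5-C4 at the transition state and a bond order of 0.52 for C6-C2. The bonds that end up double carry a bond order of 1.37 for C9-C6 and a bond order of 1.35 for C2-C7. The bonds that end up single carry a bond order of 1.40 for C5-C9 and a bond order of 1.38 for C7-C4.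

How far have the two partial bonds come? C5-C4 stands at 50% of its change in bond order, and C6-C2 stands at 47% of its change in bond order. The two forming and breaking bonds have made 48% of their change in bond order on average, with a synchronicity of 0.97 at the transition state. As for the position of the saddle point on the path, the blind forecast that the transition state would be central holds: the saddle point is central.

Charges make sense only in pairs, each atom at both places. At the forming bond the calculation has a charge of -0.36 e on C5 at the reactant end of the path and a charge of -0.29 e on C5 at the transition state. Its partner atom shows a charge of -0.35 e on C4 at the reactant end of the path and a charge of -0.29 e on C4 at the transition state. At the breaking bond one end holds a charge of -0.25 e on C6 at the reactant end of the path and a charge of -0.29 e on C6 at the transition state. The other end holds a charge of -0.26 e on C2 at the reactant end of the path and a charge of -0.31 e on C2 at the transition state.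

The path runs in one stage.

Now the energies: unless something else is named, an energy here is an electronic energy at ωB97M-V/def2-TZVP on geometries from B3LYP-D3(BJ)/def2-SVP in the gas phase and a barrier is counted from the reactant at its lowest located minimum. The step has a 0.0 kcal/mol reaction energy in electronic energy between the reactant and the product, each at its lowest located minimum at ωB97M-V/def2-TZVP//B3LYP-D3(BJ)/def2-SVP in the gas phase. For the climb to the saddle point the calculation gives a barrier of 43.2 kcal/mol in electronic energy above the reactant at its lowest located minimum at ωB97M-V/def2-TZVP//B3LYP-D3(BJ)/def2-SVP in the gas phase. The blind forecast of 29.0 kcal/mol for the barrier in electronic energy above the reactant at its lowest located minimum at ωB97M-V/def2-TZVP//B3LYP-D3(BJ)/def2-SVP in the gas phase proved 14.2 kcal/mol too low.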